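I start from the drawing: `c1cccc2OCC(C)([C@H]([N:3](CC#C)CCC[CH2:7][Br:9])c12)C>>c12ccccc1[C@H](C(C)(CO2)C)[N+:3]1(CC#C)CCC[CH2:7]1.[Br-:9]`. Read left to right, the step is a cyclisation in which an amine drives out bromide from its own chain. I read the reactant. N3 carries three carbon groups: a chain ending in a carbon-carbon triple bond, a four-carbon chain ending in bromine, and a carbon of a six-membered ring that holds oxygen and is fused to a benzene ring. Next to that ring carbon stands a carbon with two methyl groups. N3-C7 forms and C7-Br9 breaks. The product holds a new five-membered ring with a formal positive charge on N3, beside a bromide anion.

The forecaster thought of the charge first. It reasoned that a neutral molecule giving a cation and an anion should pay for separating charge. It expected that cost to make the barrier high. The forecaster judged bromide a good leaving group. It expected an open methylene carbon at C7 to help. The forecaster thought the tether would bring the nitrogen close at small cost. It expected the tether to bend the approach away from a straight line, at some price. The groups around N3 should raise the barrier as well. The forecaster assumed that the large framework would ease the developing charges. It reasoned that bromide staying near the positive centre would give part of the cost back.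

For the geometry, the forecaster expected a late transition state. It expected C7-Br9 to be strongly stretched. N3-C7 should be fairly advanced, though above a normal ammonium bond length. The forecaster argued that the ring and the surroundings of the nitrogen would oppose a tighter contact. It thought bromide would stay until the nitrogen came close.

Now I turn to the calculation. The neural network potential OrbMol v2 yielded both geometries and energies. The zero is the minimum at the start of the path, in gas-phase electronic energy, where nothing else is named.

How high is the step? The calculation gives a barrier of 34.3 kcal/mol. The blind guess of 23.0 kcal/mol for the barrier lay 11.3 kcal/mol too low. Between the two sides I note a 9.3 kcal/mol reaction energy, from the first minimum to the last, with the products still together as an ion pair. The barrier is that of one initial conformer.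

Next, the two changing bonds. Bond orders are Wiberg's, by GFN2-xTB. I write down a bond order of 0.37 for N3-C7 at the saddle and a bond order of 0.51 for C7-Br9.

I take the breaking bond now. The reactant has C7-Br9 of length 1.95 Å at the path's reactant end. The optimised saddle point shows C7-Br9 measuring 2.52 Å at the saddle. The guess of 2.55 Å for C7-Br9 came out 0.03 Å too long.

The forming bond remains. The product has N3-C7 at 1.51 Å at the end of the path. The optimised saddle point gives an N3-C7 length of 1.98 Å at the transition state. The forecast of 2.05 Å for N3-C7 lay 0.07 Å too long. The potential stands in for ωB97M-V/def2-TZVPD. The uphill reaction energy belongs to the gas phase. A polar solvent stabilises the ammonium and bromide ions, and there such a ring closure runs downhill.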